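The question is how high the barrier of the step `C[C:8](=[O:4])[CH2:1][B:9](c1ccncc1)c1ccncc1>>C[C:8]([O:4][B:9](c1ccncc1)c1ccncc1)=[CH2:1]` stands, and which number "the barrier" means for it. On the left, the methylene carbon C1 carries the boron atom B9 and is bonded to the carbonyl carbon C8. C8 also bears a methyl group and is double-bonded to O4, and B9 bears two pyridyl rings. On the right, B9 stands on O4, and a terminal methylene group is double-bonded to C8. B9-O4 forms and B9-C1 breaks, while C1-C8 rises to a double bond and C8-O4 drops to a single bond. The step drawn here, read from left to right, is a 1,3-shift of boron from carbon to oxygen in an alpha-boryl ketone.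

From the structures one would expect the step to run clearly downhill, since boron-oxygen bonds should be much stronger than boron-carbon bonds. The forecaster reasoned that pi donation from oxygen into the empty boron orbital would help further. The forecaster thought that the cyclic transition state and the partial breaking of the carbon-boron bond would cost energy. It reasoned that an interaction of boron with the carbonyl oxygen in the reactant would lessen the reorganization needed.

To put a number on the climb, one convention applies: unless something else is named, an energy here is an electronic energy at ωB97M-V/def2-TZVP on geometries from B3LYP-D3(BJ)/def2-SVP in the gas phase, and a barrier is counted from the reactant at its lowest located minimum. The calculation gives a barrier of 5.8 kcal/mol in electronic energy above the reactant at its lowest located minimum at ωB97M-V/def2-TZVP//B3LYP-D3(BJ)/def2-SVP in the gas phase. As to the height of the saddle point, the blind forecast of 20.0 kcal/mol for the barrier in electronic energy above the reactant at its lowest located minimum at ωB97M-V/def2-TZVP//B3LYP-D3(BJ)/def2-SVP in the gas phase lies 14.2 kcal/mol over the calculated value.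

Now the kind of energy, starting from that bare electronic value. With zero-point energy the step has a barrier of 4.7 kcal/mol in electronic energy with zero-point energy above the reactant at its lowest located minimum at ωB97M-V/def2-TZVP//B3LYP-D3(BJ)/def2-SVP in the gas phase. Enthalpy brings a barrier of 4.4 kcal/mol in enthalpy above the reactant at its lowest located minimum at ωB97M-V/def2-TZVP//B3LYP-D3(BJ)/def2-SVP in the gas phase. Free energy brings a barrier of 5.4 kcal/mol in free energy (harmonic, 1 atm) above the reactant at its lowest located minimum at ωB97M-V/def2-TZVP//B3LYP-D3(BJ)/def2-SVP in the gas phase. Changing the standard state gives a barrier of 5.4 kcal/mol in free energy (harmonic, 1 M) above the reactant at its lowest located minimum at ωB97M-V/def2-TZVP//B3LYP-D3(BJ)/def2-SVP in the gas phase. The treatment of low modes after Grimme places each vibration's entropy between that of a harmonic oscillator and that of a free rotor, the softer the vibration the closer to the rotor, while zero-point energy and enthalpy stay harmonic. This treatment gives a barrier of 5.2 kcal/mol in free energy (low modes after Grimme, 1 atm) above the reactant at its lowest located minimum at ωB97M-V/def2-TZVP//B3LYP-D3(BJ)/def2-SVP in the gas phase. With the change of standard state it gives a barrier of 5.2 kcal/mol in free energy (low modes after Grimme, 1 M) above the reactant at its lowest located minimum at ωB97M-V/def2-TZVP//B3LYP-D3(BJ)/def2-SVP in the gas phase.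

Next comes the level of theory: the structures stay, and the method for the energy changes. Keeping the structures of the saddle point and of the minima on both sides as B3LYP-D3(BJ)/def2-SVP gave them, the barrier in electronic energy above the reactant at its lowest located minimum in the gas phase is 8.8 kcal/mol at B3LYP-D3(BJ)/def2-SVP, 9.9 kcal/mol at B3LYP-D3(BJ)/6-31G(d), 8.9 kcal/mol at ωB97X-D/def2-TZVP and 5.8 kcal/mol at ωB97M-V/def2-TZVP. Two comparisons remain. In electronic energy in the gas phase, the change from B3LYP-D3(BJ)/def2-SVP to B3LYP-D3(BJ)/6-31G(d)//B3LYP-D3(BJ)/def2-SVP raises the barrier, counted from the reactant at its lowest located minimum, by 1.1 kcal/mol. In electronic energy in the gas phase, the change from B3LYP-D3(BJ)/def2-SVP to ωB97X-D/def2-TZVP//B3LYP-D3(BJ)/def2-SVP moves the barrier, counted from the reactant at its lowest located minimum, by 0.1 kcal/mol, which counts as about the same.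

That leaves the place where the step leads, the boron bound to oxygen. The path ends with a -15.3 kcal/mol reaction energy in electronic energy between the minima at the two ends of the path at ωB97M-V/def2-TZVP//B3LYP-D3(BJ)/def2-SVP in the gas phase. The level of the geometries has a -15.8 kcal/mol reaction energy in electronic energy between the minima at the two ends of the path at B3LYP-D3(BJ)/def2-SVP in the gas phase. The two sides as separate molecules show a -15.3 kcal/mol reaction energy in electronic energy between the separate, relaxed molecules of the two sides at ωB97M-V/def2-TZVP//B3LYP-D3(BJ)/def2-SVP in the gas phase. On the balance of the two sides, the blind forecast of -15.0 kcal/mol for the reaction energy in electronic energy between the separate, relaxed molecules of the two sides at ωB97M-V/def2-TZVP//B3LYP-D3(BJ)/def2-SVP in the gas phase lies 0.3 kcal/mol over the calculated value and counts as a hit.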